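Let us put the step on the board: `C=C[C:9](C(=O)OC)=[N+:8]=[N-:2].FC(F)[C:4]#[CH:1]>>C=C[C@:9]1(C(=O)OC)[N:8]=[N:2][C:4](C(F)F)=[CH:1]1`.

First the forecaster reasoned that the vinyl and ester groups on C9 would damp the nucleophilic character of the dipole. It thought the alkyne with its difluoromethyl group would be activated only weakly. The forecaster concluded that the climb should stand above that of a simple diazoalkane. It mistook the terminal nitrogen N2 for the nucleophilic end of the dipole, which in a diazo compound is the carbon, here C9. The forecaster expected N2-C4 to be the shorter of the forming bonds at the saddle point. It expected C9-C1 to stay the longer one at the carbon that must become quaternary. The forecaster concluded that both bonds would still be long at the saddle point. It expected the alkyne to be only slightly bent and the saddle point to sit early on the path.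

Now we turn to the calculation and name what we are looking at.

The step drawn here, read from left to right, is a 1,3-dipolar cycloaddition of a diazo compound to an alkyne.

Partner A is `C=C[C:9](=[N+:8]=[N-:2])C(=O)OC`, which bears N2, N8 and C9, and partner B is `[CH:1]#[C:4]C(F)F`, which bears C1 and C4.

Let us read the drawing together. C9 bears the vinyl group and the ester group and is bonded to N8, with N2 at the end of the diazo unit. In partner B, C4 bears the difluoromethyl group and C1 bears the terminal hydrogen. Two bonds form, C9-C1 and N2-C4, and the product holds a ring of five atoms. In the same step C9-N8 drops to a single bond. Partner B has a triple bond between C1 and C4, and the product has a double bond there.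

What lies between these two ends is our next question. The path has a single stage.

We stop at the saddle point and read the forming bonds off the optimised structure. The structure shows C9-C1 measuring 2.21 Å at the transition state. The forecast of 2.45 Å for C9-C1 was 0.24 Å too long. At the nitrogen end the calculation has N2-C4 measuring 2.20 Å. The forecast of 2.25 Å for N2-C4 was 0.05 Å too long, which counts as a hit. The finished ring has C9-C1 measuring 1.51 Å at the product end of the path and N2-C4 measuring 1.43 Å.

How far have the bonds come at the saddle point? For that we need a yardstick: charges are IAO charges and bond orders are Wiberg bond orders in the IAO basis, at B3LYP-D3(BJ)/def2-SVP. The bond order of C9-C1 at the transition state, 0.30, and that of N2-C4, 0.30, are about the same. Among the bonds of the diazo unit and the alkyne, the structure shows a C9-N8 bond order of 1.20 at the transition state, a C1-C4 bond order of 2.51 and an N8-N2 bond order of 2.30. C9-C1 has covered 31% of the way to its product bond order, and N2-C4 has covered 27% of the way to its product bond order. The two forming bonds have made 29% of their change in bond order on average. The blind forecast that the transition state would be early holds: the saddle point is early.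

What about charge passing between the two molecules? Partner A has given up 0.09 e of charge at the transition state, and partner B has taken up 0.09 e of charge at the transition state. On the frontier orbitals, the gap from the HOMO of partner A to the LUMO of partner B at B3LYP-D3(BJ)/def2-SVP, 6.0 eV, is smaller than the gap from the HOMO of partner B to the LUMO of partner A at B3LYP-D3(BJ)/def2-SVP, 6.4 eV.

Now we are ready for energies, and we fix the convention before we write one down: unless the sentence names something else, read every energy as free energy (low modes after Grimme, 1 atm) at ωB97M-V/def2-TZVP on geometries from B3LYP-D3(BJ)/def2-SVP in the gas phase and every barrier as measured from the complex of the two partners.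

What does it cost to bring the two molecules into their saddle-point shapes? The electronic distortion energy of partner A at B3LYP-D3(BJ)/def2-SVP in the gas phase, 20.7 kcal/mol, is larger than that of partner B, 9.8 kcal/mol. Between the two partners so shaped, the calculation has an electronic interaction energy of -17.1 kcal/mol between the two distorted partners at the transition state at B3LYP-D3(BJ)/def2-SVP in the gas phase.

Beyond the saddle point lies the ring, and the whole step comes to a reaction energy of -36.1 kcal/mol between the minima at the two ends of the path, in free energy (low modes after Grimme, 1 atm) at ωB97M-V/def2-TZVP//B3LYP-D3(BJ)/def2-SVP in the gas phase.

That leaves the height of the free-energy climb, which we write out across all the methods we have.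

The barrier in free energy (low modes after Grimme, 1 atm) above the complex of the two partners in the gas phase, always with the saddle point and the minima on both sides as optimised at B3LYP-D3(BJ)/def2-SVP, comes to 20.7 kcal/mol at B3LYP-D3(BJ)/def2-SVP, 22.6 kcal/mol at M06-2X/6-31G(d), 19.3 kcal/mol at PBE0-D3(BJ)/def2-SVP, 19.6 kcal/mol at PBE0-D3(BJ)/def2-TZVP and 22.3 kcal/mol at ωB97M-V/def2-TZVP. The blind forecast of 21.0 kcal/mol for the barrier in free energy (low modes after Grimme, 1 atm) above the complex of the two partners at ωB97M-V/def2-TZVP//B3LYP-D3(BJ)/def2-SVP in the gas phase was 1.3 kcal/mol too low, which counts as a hit.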